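Look at what sits on the two carbons in `NC(=O)[CH2:1][CH2:9][O:7][CH:2]=[O:4]>>NC(=O)[CH:1]=[CH2:9].[O:7]=[CH:2][OH:4]`: C1 carries an amide carbonyl group and the hydrogen H1, and its neighbour C9 carries the formate oxygen O7.

The step drawn here, read from left to right, is an ester pyrolysis (syn elimination of an acid from a carboxylic or carbonic ester).

Reading the drawing as a chemist would, H1-C1 breaks, C9-O7 breaks and H1-O4 forms, with O4 as the carbonyl oxygen of the formate group. C1-C9 rises to a double bond, O7-C2 rises to a double bond and C2-O4 drops to a single bond. The reacting atoms form a ring of six atoms at the transition state, running through C1, H1, O4, C2, O7 and C9.

The forecaster reasoned that no intermediate was possible, since the charge separation of a stepwise route would be unsupported. It expected one single stage. It reasoned that the amide would make H1 more acidic than in a plain alkyl formate. The forecaster expected H1-C1 to change before H1-O4, since the hydrogen would have to loosen from C1 before O4 could bind it. The forecaster pictured bond making and breaking as comparably advanced and expected the transition state near the middle of the path. The forecaster reasoned that the amide would lower the barrier of a plain formate only moderately.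

Anyone planning this reaction wants to know how high the climb is and how the hydrogen moves. Those are questions for the calculation. What follows is electronic energy at B3LYP-D3(BJ)/def2-SVP in the gas phase wherever nothing else is named, with each barrier counted from the minimum at the reactant end of the path. Throughout, by bond order is meant the Wiberg bond order in the IAO basis.

How many stages does the path have? The blind forecast that the path would run in one stage holds: the path runs in one stage.

Where does the transition state lie? The transition state lies at 58% of the stretch of the path in which the bonds change. Take H1 and the bond C9-O7 at that saddle point: 58% into the stretch of the path in which the bonds change, the electronic energy at B3LYP-D3(BJ)/def2-SVP in the gas phase stands at 42.6 kcal/mol above the minimum at the reactant end of the path; H1-O4 is 1.21 Å long (bond order 0.45), H1-C1 is 1.42 Å long (0.37), C9-O7 is 1.86 Å long (0.47).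

The climb to this saddle point comes out as a 46.5 kcal/mol barrier in electronic energy above the minimum at the reactant end of the path at ωB97M-V/def2-TZVP//B3LYP-D3(BJ)/def2-SVP in the gas phase, beside a 42.6 kcal/mol barrier in electronic energy above the minimum at the reactant end of the path at B3LYP-D3(BJ)/def2-SVP in the gas phase. The blind forecast of 44.0 kcal/mol for the barrier in electronic energy above the minimum at the reactant end of the path at B3LYP-D3(BJ)/def2-SVP in the gas phase came out 1.4 kcal/mol too high, which counts as a hit.

On the position of the saddle point, the blind forecast that the transition state would be central holds: judged by how far the bond changes have come at the transition state, 57% on average (under 40% early, over 60% late), the transition state is central; the per cent of the stretch says where it lies on the way, which is another measure.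

Do H1-C1 and H1-O4 change together or one after the other? The blind forecast that H1-C1 would change before H1-O4 along the path stays open: the calculation does not settle it. Read bond by bond, H1-C1 is half changed at 54% of the stretch of the path in which the bonds change, and H1-O4 is half changed at 54% of that stretch. For the carbon-oxygen bond, C9-O7 is half changed at 58% of that stretch.

H1-O4, H1-C1 and C9-O7 can be read again at a point beyond the saddle: 95% into the stretch of the path in which the bonds change, the electronic energy at B3LYP-D3(BJ)/def2-SVP in the gas phase stands at 30.3 kcal/mol above the minimum at the reactant end of the path; H1-O4 is 0.99 Å long (bond order 0.74), H1-C1 is 1.79 Å long (0.08), C9-O7 is 2.11 Å long (0.14).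

At 95% of that stretch the path is not yet at its end: the energy there lies 26.8 kcal/mol above the minimum at the product end of the path. The step has a 3.5 kcal/mol reaction energy in electronic energy between the minima at the two ends of the path at B3LYP-D3(BJ)/def2-SVP in the gas phase.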